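The bonds to be made and broken can be read from the reaction as drawn, `CN(C)C(=O)[C@H:1]([O:2][C:8](C)=[O:3])[CH3:6]>>C[C:8]([OH:3])=[O:2].CN(C)C(=O)[CH:1]=[CH2:6]`: H6-O3 forms, while H6-C6 and C1-O2 break. The reactant `C[C:8](=[O:3])[O:2][C@H:1]([CH3:6])C(=O)N(C)C` is an acetate ester. C1 carries the linking oxygen O2, one hydrogen, the dimethylamide group and the methyl carbon C6, and H6 is one of the three hydrogens on C6. O3 is the carbonyl oxygen on C8, and O2 joins C8 to C1. H6 leaves C6 and lands on O3, and O2 is the atom that parts from C1. Counted along the drawn skeleton, H6 and O3 are five bonds apart: H6-C6, C6-C1, C1-O2, O2-C8 and C8-O3. The new H6-O3 bond joins the two ends of that chain. At the saddle point the reacting atoms form a ring of six atoms, C1, O2, C8, O3, H6 and C6, and the amide carbonyl group is s-cis to the forming C6-C1 double bond.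

Three bonds change their order and are neither made nor broken. C6-C1 rises to a double bond, and C1 and C6 become the two alkene carbons of `[CH2:6]=[CH:1]C(=O)N(C)C`. O2-C8 rises to a double bond, and C8-O3 drops to a single bond. The two oxygens thus trade roles: O3, the carbonyl oxygen of the ester, ends as the hydroxyl oxygen of `C[C:8](=[O:2])[OH:3]` and carries H6, and O2, the linking oxygen of the ester, ends as its carbonyl oxygen. The dimethylamide group stays bonded to C1 and the methyl group stays on C8. What the structures leave open is the height of this saddle point.

No structure was relaxed in a solvent: each number there rests on single points at the gas-phase geometries and is set against the gas phase; energies are electronic, at B3LYP-D3(BJ)/def2-SVP, the barrier counted from the minimum at the reactant end of the path; 0.5 kcal/mol or less counts as about the same. The calculation finds a barrier of 44.2 kcal/mol in the gas phase. The conductor-like model raises the barrier by 1.2 kcal/mol in acetonitrile and raises it by 0.6 kcal/mol in toluene. SMD raises the barrier by 1.1 kcal/mol in acetonitrile and raises it by 0.5 kcal/mol in toluene: the second counts as about the same as in the gas phase. For each solvent the two continuum models, the conductor-like one and SMD, give barriers within 0.5 kcal/mol of each other. Charges are IAO charges. The named atoms are, as drawn, C1 and C6 of the amide side chain, the linking oxygen O2, the acetyl carbon C8, its carbonyl oxygen O3 and the hydrogen H6; at them H6-O3 forms, H6-C6 breaks, C1-O2 breaks, C6-C1 rises to a double bond, O2-C8 rises to a double bond and C8-O3 drops to a single bond. Signs aside, the named atoms bear 0.35 e more charge at the transition state than at the reactant end of the path. Take 100 steps computed alike whose named atoms bear over 0.10 e more charge, signs aside, at the transition state: acetonitrile in the conductor-like model lowers the barrier in 73 of them, leaves it about the same in 20 and raises it in 7; this step is among the 7 with the higher barrier; in SMD acetonitrile raises this step's barrier.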